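Look at the two substrates as drawn, `C[C:6](=O)[NH:9][CH:5](N)N` for the amino member and `C[C:6](=O)[NH:9][CH2:5]N` for the hydrogen member. Both have an acetyl group on N9, and N9 is joined to C5, which carries H5 and an amino group. The one difference is the remaining group on C5: a second amino group in the amino member, a plain hydrogen in the hydrogen member. C5 is a reacting atom, and it loses a bond in this step. H5 moves from C5 to C6, so C6-H5 forms and C5-H5 breaks; N9-C6 breaks as well, and C5-N9 rises to a double bond. The reacting atoms C5, H5, C6 and N9 form a ring of four atoms at the transition state. The acetyl end leaves as `CC=O`, and C5 ends up in `N=C(N)N` or `[H]/N=C\N`.

The forecaster reasoned that H5 would move to C6 as a hydride equivalent. It reasoned that a hydrogen on a carbon flanked by three nitrogens would be much more hydridic than one on a carbon flanked by two. The forecaster expected the cation building on C5 to be better stabilised with the extra amino group. It expected the product side to gain from that group as well. The forecaster concluded that the amino member would have the lower barrier, and it guessed a figure for the gap between the two.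

Energies are given in electronic energy at ωB97M-V/def2-TZVP//B3LYP-D3(BJ)/def2-SVP in the gas phase, unless something else is named, and a barrier is counted from the minimum at the reactant end of the path. The blind forecast that the amino member would have the lower barrier holds: the barrier in electronic energy above the minimum at the reactant end of the path at ωB97M-V/def2-TZVP//B3LYP-D3(BJ)/def2-SVP in the gas phase for the hydrogen member, 68.6 kcal/mol, is higher than that for the amino member, 56.9 kcal/mol. On the size of the gap, the blind forecast of 6.0 kcal/mol for the gap by which the amino member would lie below the other, both barriers taken in electronic energy above the minimum at the reactant end of the path at ωB97M-V/def2-TZVP//B3LYP-D3(BJ)/def2-SVP in the gas phase, came out 5.7 kcal/mol too small. The barrier in electronic energy above the minimum at the reactant end of the path at ωB97M-V/def2-TZVP//B3LYP-D3(BJ)/def2-SVP in the gas phase of the amino member lies 11.7 kcal/mol below that of the hydrogen member.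

The transition states come next. By bond order is meant the Wiberg bond order in the IAO basis, by charge the IAO charge, at B3LYP-D3(BJ)/def2-SVP. The group stands on C5. The bond to look at now is the one C5 gives up, C5-H5. C5-H5 at the transition state of the hydrogen member, 1.64 Å, is longer than that bond at the transition state of the amino member, 1.59 Å. Then comes the bond H5 is moving into: C6-H5 at the transition state of the amino member, 1.41 Å, is longer than that bond at the transition state of the hydrogen member, 1.31 Å. That leaves N9-C6, the bond to the acetyl carbon. The two members are about the same in the N9-C6 distance and the charge on N9, all at the transition state.

Now the charges on the atoms that hand H5 across. The charge on C5 at the transition state of the hydrogen member, 0.18 e, is more negative than that at the transition state of the amino member, 0.38 e. On the migrating atom itself, the charge on H5 at the transition state of the hydrogen member, 0.02 e, is more positive than that at the transition state of the amino member, -0.05 e, and at the receiving end, the charge on C6 at the transition state of the hydrogen member, 0.32 e, is more negative than that at the transition state of the amino member, 0.35 e.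

How evenly do the bonds change within each member? At the transition state of the amino member, C6-H5 is further along than N9-C6, and at the transition state of the amino member, N9-C6 is less advanced than C5-H5. At the transition state of the hydrogen member, N9-C6 is less advanced than C6-H5, and at the transition state of the hydrogen member, C5-H5 is further along than N9-C6. The transition state is central in both members. At the product end of the step, the reaction energy in electronic energy between the minima at the two ends of the path at ωB97M-V/def2-TZVP//B3LYP-D3(BJ)/def2-SVP in the gas phase for the hydrogen member, 20.2 kcal/mol, is higher than that for the amino member, 10.7 kcal/mol.

Does the C6-H5 distance at the transition state go along with the barrier here?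

In this pair the lower barrier in electronic energy above the minimum at the reactant end of the path at ωB97M-V/def2-TZVP//B3LYP-D3(BJ)/def2-SVP in the gas phase goes with the longer C6-H5 distance at the transition state.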